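`[CH3:4][OH:9].COC(=O)c1ccc([C:6](C(F)F)=[O:2])cc1>>[CH2:4]=[O:9].COC(=O)c1ccc([C@H:6](C(F)F)[OH:2])cc1`

`[CH3:4][OH:9].FC(F)[C:6](C1CCCC1)=[O:2]>>[CH2:4]=[O:9].FC(F)[C@@H:6](C1CCCC1)[OH:2]`

As drawn, from left to right, either reaction is an uncatalysed transfer of two hydrogens from an alcohol to a carbonyl group.

The single change between the two structures is the group bonded directly to C6, the carbonyl carbon, an atom that gains a bond in the reaction: a 4-(methoxycarbonyl)phenyl group in one reaction and a cyclopentyl group in the other. Each reaction is called here by that group. The 4-(methoxycarbonyl)phenyl member has a benzene ring attached to C6 through one ring carbon, with a methyl ester on the ring carbon opposite. The cyclopentyl member has a saturated ring of five carbon atoms, attached to C6 through one of them.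

The remaining atoms are common to the two members. One partner is methanol, with C4 as its carbon and O9 as its oxygen; H4 stands on C4 and H9 on O9. The other partner is a ketone, with O2 as its carbonyl oxygen and a difluoromethyl group as the second substituent on C6.

In both members, H4-C6 forms and H9-O2 forms. H4-C4 breaks and O9-H9 breaks. C6-O2 drops to a single bond, and C4-O9 rises to a double bond. The products are formaldehyde, made up of C4 and O9 with its two remaining hydrogens, and a secondary alcohol. In that alcohol, C6 carries the varied group, the difluoromethyl group, the former H4 and the hydroxyl group of O2 and the former H9, and it is drawn with a defined configuration.

The kind of energy and the level stay the same throughout: electronic energy, at B3LYP-D3(BJ)/def2-SVP; gaps of 1.0 kcal/mol or less are left uncalled; each structure is the one optimised in the gas phase, with the solvent model added by a single-point calculation; a barrier means, for both members, the height above the separated molecules.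

For the 4-(methoxycarbonyl)phenyl member the barrier in the gas phase is 21.5 kcal/mol, for the cyclopentyl member it is 20.1 kcal/mol; between the two lies a gap of 1.4 kcal/mol, the cyclopentyl member being the lower.

The 4-(methoxycarbonyl)phenyl member comes to a barrier of 22.5 kcal/mol in a conductor-like polarizable continuum model of toluene, the cyclopentyl member to one of 21.1 kcal/mol; the gap is 1.4 kcal/mol, and the lower barrier is the cyclopentyl member's.

Going from the gas phase to the conductor-like model of toluene, the barrier of the 4-(methoxycarbonyl)phenyl member moves by +1.0 kcal/mol, that of the cyclopentyl member by +1.0 kcal/mol: taken as the cyclopentyl member's barrier less the 4-(methoxycarbonyl)phenyl member's, the gap is -1.4 kcal/mol before the change and after, the same to the tenth.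

Across 251 counted pairs of 227 reactions in this class, barriers move by 1.4 kcal/mol in the median, gaps by 0.2 kcal/mol, each taken without its sign; in eight of ten pairs the gap moves by 0.5 kcal/mol at most; of the 135 pairs whose gap is called in the gas phase, the order in the conductor-like model of toluene is the same in 120, the reverse in none and too close to call in 15; this pair is among those counted.

For a further pair of this class, the gap in the gas phase carries over to the conductor-like model of toluene as it is, within 0.5 kcal/mol in eight cases of ten; the barriers themselves move at least twice as far: 1.4 kcal/mol in the median against 0.2 kcal/mol; what is counted is what the change of medium does to a pair's gap, not the error of the continuum model.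

With 0.0 kcal/mol, the move of this pair's gap lies within the allowance of 0.5 kcal/mol; and the order stands: the lower barrier is the cyclopentyl member's in the gas phase and in the conductor-like model of toluene.

How often such an estimate holds was counted on some computed cases of the class; for further cases it may hold less often.

Outside that comparison, on the same geometries, the more reliable ωB97M-V/def2-TZVP gives gas-phase barriers of 30.6 kcal/mol for the 4-(methoxycarbonyl)phenyl member and 29.8 kcal/mol for the cyclopentyl member.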